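I read the drawing. `C[C@]1(O)[C@H]2[C@H](CC(C)([OH:9])C)CC[C@@]2([C@@H](O)CC1)C.N(C)(c1cc[n+:7]([C:5](=O)C)cc1)C.C(C)(C(=O)[O-:2])C>>C1[C@@]2([C@@H](O)CC[C@@](O)([C@H]2[C@H](CC(C)([O:9][C:5](=O)C)C)C1)C)C.C(C)(C)C(=O)[OH:2].c1c[n:7]ccc1N(C)C`. O9 is a hydroxyl oxygen, and its carbon carries two methyl groups and a methylene tied to the ring system. H9 sits on O9. C5 is the acetyl carbon, bonded to the ring nitrogen N7. That ring is the pyridinium, with the positive charge and a dimethylamino group. O2 is an oxygen of the isobutyrate, with the negative charge.

As drawn, the step is an acyl transfer from an acyl pyridinium ion to an alcohol, with a carboxylate taking the proton.

What must change? O9-C5 forms and H9-O2 forms. C5-N7 breaks and O9-H9 breaks. I commit to that list.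

Now I take up the forecast. The forecaster had the drawings, the bonds that change, the method and what was asked, but no number. The forecaster reasoned that the reactants in the gas phase would lie as a tightly bound ion pair. It expected the climb to the transition state to cost some of this electrostatic attraction. The forecaster thought that the alcohol would have to slip in next to C5 and that the carbonyl would have to pyramidalize. It expected the dimethylamino group to lower the electrophilicity of the acylpyridinium a little. It reasoned that the step should be strongly downhill since charges would be neutralized. It judged that the pyridine should be a very good leaving group.

The forecaster reasoned that a bare carboxylate in the gas phase would be far more basic than an alcohol. It argued that an alcohol would become a strong nucleophile only once largely deprotonated. It expected the proton to be mostly transferred at the saddle point, with H9 nearer O2 than O9. The forecaster pictured the O9-C5 bond as long but well developed there, since an alkoxide-like oxygen would attack a very electrophilic carbon.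

I turn to the geometries. In the reactant I see C5-N7 at 1.45 Å at the path's start and O9-H9 at 0.99 Å in the path's first minimum. The saddle point shows 1.78 Å for O9-C5 and 1.25 Å for H9-O2 and 1.57 Å for C5-N7 and 1.17 Å for O9-H9 in the transition structure.

The guess of 1.75 Å for O9-C5 is 0.03 Å shorter than the calculated value. For the proton, the forecast of 1.08 Å for H9-O2 is 0.17 Å shorter than the calculated value. The guess that H9 would lie nearer O2 at the saddle point does not hold, as it is still nearer O9.

In the product I see O9-C5 at 1.36 Å at the product end and H9-O2 at 0.98 Å at the end of the path.

For the bonds I use one measure: GFN2-xTB yielded the Wiberg bond orders. Around O9 I read a bond order of 0.48 for O9-C5 at the saddle point and a bond order of 0.45 for O9-H9. Then come a bond order of 0.38 for H9-O2 and a bond order of 0.76 for C5-N7.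

How high is the step? I need the energy scale: numbers mean gas-phase electronic energy, measured from the path's first minimum; in that minimum the molecules form a single complex. Both geometries and energies are those of OrbMol v2, a neural network potential. The potential aims to copy ωB97M-V with def2-TZVPD. A small network taught on like steps at the potential's target DFT level corrected the electronic energies.

The calculation gives a barrier that comes to 11.5 kcal/mol. The blind guess of 12.0 kcal/mol for the barrier lies 0.5 kcal/mol over the calculated value. The barrier starts from a single conformer and arrangement of the partners, and a lower one is not ruled out.

Where does the step finish? I take a -17.0 kcal/mol reaction energy between the path's two minima, the products lying together as one complex. Electronic energies include no zero-point energy, and a hydrogen moves in this step. At the end of this path the pyridine has left the carbon; a shallow tetrahedral adduct on the way is not ruled out at the reference level.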